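`CC[C:1](C(=O)OC)=[N+:5]=[N-:9].C[C:4]#[C:7]Br`

The bonds to make are C1-C4 and N9-C7, and the drawing to read them from is `CC[C:1](C(=O)OC)=[N+:5]=[N-:9].C[C:4]#[C:7]Br>>CC[C@:1]1(C(=O)OC)[N:5]=[N:9][C:7](Br)=[C:4]1C`. As drawn, from left to right, this step is a 1,3-dipolar cycloaddition of a diazo compound to an alkyne. On the left stands the diazo compound, `CC[C:1](=[N+:5]=[N-:9])C(=O)OC`. Its C1 carries an ethyl group and a methyl ester group and is double-bonded to N5, which is double-bonded in turn to the end nitrogen, N9. N5 bears a formal plus charge and N9 a formal minus charge. The partner, `C[C:4]#[C:7]Br`, is a small alkyne: C4 carries a methyl group, C7 carries bromine, and C4-C7 is a triple bond. On the right stands one neutral molecule, `CC[C@:1]1(C(=O)OC)[N:5]=[N:9][C:7](Br)=[C:4]1C`, a ring of five atoms running C1, N5, N9, C7, C4 and back to C1. C1-C4 is a new bond between the diazo carbon and the methyl-bearing alkyne carbon. N9-C7 is a new bond between the end nitrogen and the bromine-bearing carbon. Nothing is cut outright: any two atoms joined on the left are still joined on the right. C1-N5 drops to a single bond. C4-C7 drops to a double bond. The formal charges on N5 and N9 are gone. C1 now holds four different groups, namely the ethyl group, the ester group, N5 and C4, and the drawing gives it one definite handedness. The geometries come from B3LYP-D3(BJ)/def2-SVP and stay the same at both levels; electronic energies in the gas phase are used throughout; a reaction energy is the difference between the separate, relaxed molecules of the two sides. This step's reaction energy is -49.6 kcal/mol at B3LYP-D3(BJ)/def2-SVP and -53.6 kcal/mol at ωB97M-V/def2-TZVP: the reaction energy shifts by -4.0 kcal/mol. For this class (479 counted steps), the median shift is -2.4 kcal/mol, with eight of ten between -4.2 kcal/mol and -0.6 kcal/mol; among those counted, this step lies inside that span. On a further step of the class, the reaction energy at ωB97M-V/def2-TZVP is estimated as the one at B3LYP-D3(BJ)/def2-SVP less 2.4 kcal/mol, with a margin of 1.8 kcal/mol, that span's farthest reach from its median; the margin tells how well the one level can stand in for the other in this class, not how accurate either is. Applied to this step, the rule turns -49.6 kcal/mol into -52.0 kcal/mol (less 2.4 kcal/mol); the value computed at ωB97M-V/def2-TZVP is -53.6 kcal/mol; the difference, 1.6 kcal/mol, is inside the margin.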